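Let us begin with what the forecaster had in front of it: the structures, the bonds that change, the level, the medium and the question asked. It had no number from the calculation, so everything in its reasoning comes from the drawing. We put that drawing on the board: `C[c:7]1[cH:9][cH:3]c(=O)o[cH:6]1.FC(F)[C:8]#[CH:4]>>C[C:7]1=[CH:9][C@@H:3]2C(=O)O[C@H:6]1[C:8](C(F)F)=[CH:4]2`.

The step drawn here, read from left to right, is a Diels-Alder reaction of a 2-pyrone with an alkyne.

Partner A is `C[c:7]1[cH:9][cH:3]c(=O)o[cH:6]1`, which bears C3, C6, C7 and C9, and partner B is `[CH:4]#[C:8]C(F)F`, which bears C4 and C8.

Let us read the labels. C3 is bonded to the carbonyl carbon of the ring, C6 is bonded to the ring oxygen, and C7 carries the methyl group. C4 is the alkyne end that bears hydrogen, and C8 carries the difluoromethyl group. Two bonds form, C3-C4 and C6-C8. In the product, C7 and C9 are joined by a double bond, the C4-C8 triple bond has become a double bond, and the ester group bridges C3 and C6.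

Now we follow the forecaster, starting with the height of the barrier. The forecaster reasoned that the ring of partner A would be a reluctant diene, since its cyclic array of pi electrons would have to be disrupted. It thought that an alkyne would be a poorer partner than an alkene. Both effects should push the barrier up. The difluoromethyl group should lower it somewhat by improving the donor-acceptor match, and the methyl on C7 should help the diene a little. From that balance the forecaster concluded what the barrier should be, counted from the complex of the two partners.

Then it turned to the two new bonds. The forecaster argued that they would not form in step. It pictured the approach of C8 to C6 as the harder one, with the difluoromethyl group on one carbon and the methyl-bearing C7 beside the other. It judged C4 to be the more electrophilic alkyne end. It concluded that C3-C4 would be distinctly more advanced at the transition state and that C6-C8 would stay the longer bond. The forecaster expected the strong drive from two new carbon-carbon bonds to leave the transition state central, neither early nor late.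

Now we turn to the calculation, and we take the geometry of the saddle point before any energy. The optimised structure has C3-C4 measuring 2.28 Å at the transition state. The forecast of 2.15 Å for C3-C4 came out 0.13 Å too short, which counts as a hit.

We write beside the other pair of termini C6-C8 measuring 2.23 Å. The forecast of 2.45 Å for C6-C8 came out 0.22 Å too long.

For reference, the product has C3-C4 measuring 1.52 Å at the product end of the path and C6-C8 measuring 1.52 Å.

Lengths alone leave the electronic side open, so we add a second measure. Bond orders are Wiberg bond orders in the IAO basis and charges are IAO charges, at B3LYP-D3(BJ)/def2-SVP. The two forming bonds carry a bond order of 0.31 for C3-C4 at the transition state and a bond order of 0.31 for C6-C8. Within the ring of partner A we note a bond order of 1.41 for C9-C7, a bond order of 1.42 for C3-C9 and a bond order of 1.36 for C7-C6, and the alkyne of partner B has a bond order of 2.47 for C4-C8.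

How far along is the saddle point? C3-C4 has made 31% of its change in bond order, and C6-C8 has made 32% of its change in bond order. On average the two forming bonds stand at 31% of their change in bond order, and we also have a synchronicity of 0.98 at the transition state. The forecast that C3-C4 would be distinctly more advanced than C6-C8 does not hold: the two bonds form nearly in step. The blind forecast that the transition state would be central does not hold: the saddle point is early.

Along the path the bonds change in one stage.

Next come the orbitals and the energies. Energies are given in electronic energy at ωB97M-V/def2-TZVP//B3LYP-D3(BJ)/def2-SVP in the gas phase, unless something else is named, and a barrier is counted from the complex of the two partners. Partner A has the HOMO of partner A at -6.5 eV at B3LYP-D3(BJ)/def2-SVP and the LUMO of partner A at -1.8 eV at B3LYP-D3(BJ)/def2-SVP. Partner B has the HOMO of partner B at -8.5 eV at B3LYP-D3(BJ)/def2-SVP and the LUMO of partner B at -0.1 eV at B3LYP-D3(BJ)/def2-SVP. The gap from the HOMO of partner B to the LUMO of partner A at B3LYP-D3(BJ)/def2-SVP, 6.7 eV, is larger than the gap from the HOMO of partner A to the LUMO of partner B at B3LYP-D3(BJ)/def2-SVP, 6.4 eV. At the saddle point, partner A has given up 0.07 e of charge at the transition state and partner B has taken up 0.07 e of charge at the transition state.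

What does it cost to bring each partner into its shape at the saddle point? The electronic distortion energy of partner B at B3LYP-D3(BJ)/def2-SVP in the gas phase, 13.1 kcal/mol, is smaller than that of partner A, 18.0 kcal/mol. The 18.0 kcal/mol of electronic energy to distort partner A, the 13.1 kcal/mol of electronic energy to distort partner B and the electronic interaction energy of -16.8 kcal/mol between them add up to the barrier of 14.3 kcal/mol in electronic energy above the separated molecules at B3LYP-D3(BJ)/def2-SVP in the gas phase.

Over the whole step we have a reaction energy of -39.7 kcal/mol in electronic energy between the minima at the two ends of the path at ωB97M-V/def2-TZVP//B3LYP-D3(BJ)/def2-SVP in the gas phase.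

We close on the climb itself, where the calculation arrives at a barrier of 25.8 kcal/mol in electronic energy above the complex of the two partners at ωB97M-V/def2-TZVP//B3LYP-D3(BJ)/def2-SVP in the gas phase. The blind forecast of 29.0 kcal/mol for the barrier in electronic energy above the complex of the two partners at ωB97M-V/def2-TZVP//B3LYP-D3(BJ)/def2-SVP in the gas phase came out 3.2 kcal/mol too high.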